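`C[C:7]#[N+:4][S-:1].CO[CH:8]=[CH2:2]`

The forecaster pictured a nitrile sulfide adding across the double bond of an enol ether in a single kinetic event. It reasoned that the methoxy group on C8 would push electron density onto the terminal carbon C2. It mistook the sulfur terminus S1 for the most electrophilic site of the dipole, which in a nitrile sulfide is the carbon terminus, and so it thought C7 would accept less. On that mistaken premise, the natural pairing should be S1 with C2. The forecaster argued that a carbon-sulfur bond would be long in the product, so S1-C2 should still be a stretched contact at the transition state. C7-C8 was expected to be the longer of the two forming distances. The forecaster reasoned that a high-energy dipole and a well-matched alkene should meet without much trouble. It assumed a barrier in the range of dipolar additions to activated alkenes. It reasoned that a strongly exothermic ring closure should push the transition state toward the reactant side. The forecaster concluded that the transition state should be early.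

Now the structures themselves, for my own record. Partner A is `C[C:7]#[N+:4][S-:1]`, which bears S1, N4 and C7, and partner B is `[CH2:2]=[CH:8]OC`, which bears C2 and C8. In the product drawing the methoxy group stays on C8, the methyl group stays on C7, C8-C2 has become a single bond, and C7 carries a double bond to N4. The drawn product is a five-membered ring. C7-C8 and S1-C2 are the two bonds that form. Sulfur ends up bonded to N4 and C2.

What does the path look like? The path runs in one stage, and the saddle point has a single imaginary frequency of 424i cm-1. Of the stretching of the two forming bonds in the imaginary mode, C7-C8 makes up 77%.

How far apart are the reacting atoms at the saddle point? Start with the carbon-carbon contact. The optimised structure has a C7-C8 distance of 2.16 Å at the transition state. The forecast of 2.55 Å for C7-C8 came out 0.39 Å too long. The sulfur end of the ring sits at an S1-C2 distance of 2.68 Å. The forecast of 2.35 Å for S1-C2 came out 0.33 Å too short. For scale, the finished ring has a C7-C8 distance of 1.53 Å at the product end of the path and an S1-C2 distance of 1.85 Å.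

Charges are IAO charges and bond orders are Wiberg bond orders in the IAO basis, at B3LYP-D3(BJ)/def2-SVP. How far have the bonds come? The bond order of C7-C8 at the transition state, 0.33, and that of S1-C2, 0.30, are about the same. Next to them stand C7-N4 with a bond order of 2.15 at the transition state and C8-C2 with a bond order of 1.54. C7-C8 has covered 34% of the way to its product bond order, and S1-C2 has covered 31% of the way to its product bond order. The two forming bonds have made 32% of their change in bond order on average. The blind forecast that the transition state would be early holds: this is an early transition state.

Where does the charge sit? Sulfur goes from S1 with a charge of -0.15 e at the reactant end of the path to S1 with a charge of 0.00 e at the transition state. Between the molecules, the saddle point has a net charge of -0.01 e on partner A at the transition state and a net charge of 0.01 e on partner B at the transition state.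

Time for energies. The level is ωB97M-V/def2-TZVP//B3LYP-D3(BJ)/def2-SVP in the gas phase and the energies are given in electronic energy, unless something else is named; a barrier is counted from the separated molecules. On the frontier orbitals, the gap from the HOMO of partner B to the LUMO of partner A at B3LYP-D3(BJ)/def2-SVP, 6.2 eV, is smaller than the gap from the HOMO of partner A to the LUMO of partner B at B3LYP-D3(BJ)/def2-SVP, 6.6 eV. Overall the step comes to a -45.4 kcal/mol reaction energy in electronic energy between the separate, relaxed molecules of the two sides at ωB97M-V/def2-TZVP//B3LYP-D3(BJ)/def2-SVP in the gas phase. Continuum solvent is worth a note too. Going from the gas phase to the SMD (solvation model based on density) continuum model of toluene at B3LYP-D3(BJ)/def2-SVP, in electronic energy, raises the barrier, counted from the separated molecules, by 2.9 kcal/mol. Going from the gas phase to the SMD (solvation model based on density) continuum model of acetonitrile at B3LYP-D3(BJ)/def2-SVP, in electronic energy, raises the barrier, counted from the separated molecules, by 4.5 kcal/mol. For the climb itself, the barrier in electronic energy above the separated molecules in the gas phase, always with the saddle point and the minima on both sides as optimised at B3LYP-D3(BJ)/def2-SVP, comes to 8.7 kcal/mol at B3LYP-D3(BJ)/def2-SVP, 7.7 kcal/mol at PBE0-D3(BJ)/def2-SVP, 12.7 kcal/mol at ωB97X-D/def2-SVP, 15.6 kcal/mol at ωB97X-D/def2-TZVP and 13.7 kcal/mol at ωB97M-V/def2-TZVP. The blind forecast of 10.5 kcal/mol for the barrier in electronic energy above the separated molecules at ωB97M-V/def2-TZVP//B3LYP-D3(BJ)/def2-SVP in the gas phase came out 3.2 kcal/mol too low.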